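Look at what sits on the reacting atoms in `[CH:8]#[N+:1][CH2-:7].FC(F)(F)C[C:6]#[CH:5]>>FC(F)(F)C[C:6]1=[CH:5][CH2:7][N:1]=[CH:8]1`. Which groups do you find? On the alkyne, C6 carries a methylene group, and that methylene carries the trifluoromethyl group, while C5 carries one hydrogen. On the ylide, C8 carries one hydrogen and C7 carries two. The step drawn here, read from left to right, is a 1,3-dipolar cycloaddition of a nitrile ylide to an alkyne.

What are these two molecules, atom by atom? The ylide is a chain of three atoms, C8, N1 and C7: you see a triple bond from C8 to N1, a positive formal charge on N1 and a negative formal charge on C7. The alkyne has its triple bond between C5 and C6, at the end of its carbon chain. And what is new on the product side? Two bonds form, C8-C6 and C7-C5, and none breaks. They close a five-membered ring of C6, C5, C7, N1 and C8, a neutral molecule as drawn, with both formal charges gone. In that ring you find the alkyne's C6-C5 triple bond drawn as a double bond, and the ylide's carbon-nitrogen triple bond drawn as a double bond as well.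

One set of geometries, optimised at B3LYP-D3(BJ)/def2-SVP, serves both levels; electronic energies in the gas phase are used throughout; a reaction energy is the difference between the separate, relaxed molecules of the two sides. The reaction energy of this step is -94.1 kcal/mol at B3LYP-D3(BJ)/def2-SVP, -88.5 kcal/mol at B3LYP-D3(BJ)/def2-TZVP, a shift of +5.6 kcal/mol. In this class, with 296 steps counted, the same change of level shifts the reaction energy by +5.6 kcal/mol in the median, by +5.1 kcal/mol to +6.4 kcal/mol in eight of ten; among those counted, this step lies inside that span. As to a further step of the class, add 5.6 kcal/mol to its reaction energy at B3LYP-D3(BJ)/def2-SVP to estimate the one at B3LYP-D3(BJ)/def2-TZVP; 0.8 kcal/mol is the margin, that span's farthest reach from its median; that margin is on the change of level alone. On this step -94.1 kcal/mol plus 5.6 kcal/mol gives -88.5 kcal/mol, which is the value computed at B3LYP-D3(BJ)/def2-TZVP to the tenth.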